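`C[C:7](c1cc(C2CCCCC2)ccc1C1CCCCC1)=[O:6].[MnH:4]<-1<-2(<-[C-]#[O+])(<-[C-]#[O+])<-[P:5](C)(C)CC[NH:8]2CC[P:1]1(C)C`

We begin with the organic partner, a ketone: C7 holds O6, a methyl group and a benzene ring that carries cyclohexyl groups. We write the whole step on the board: `C[C:7](c1cc(C2CCCCC2)ccc1C1CCCCC1)=[O:6].[MnH:4]<-1<-2(<-[C-]#[O+])(<-[C-]#[O+])<-[P:5](C)(C)CC[NH:8]2CC[P:1]1(C)C>>C[C@H:7](c1cc(C2CCCCC2)ccc1C1CCCCC1)[O-:6].[Mn+:4]<-1<-2(<-[C-]#[O+])(<-[C-]#[O+])<-[P:5](C)(C)CC[NH:8]1CC[P:1]2(C)C`

What happens here is the shift of a hydride from a pincer complex of manganese to a carbonyl group, as far as the ion pair. As the drawing has it, C7-H4 forms while Mn4-H4 breaks. The source of both geometries and energies is OrbMol v2, which is a neural network potential.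

Now we turn to the metal. In the starting complex Mn4 bears two carbon monoxide ligands and an amine pincer with two dimethylphosphino arms. We trace the pincer and find an ethylene bridge from N8 to P1 and another from N8 to P5, with N8, P1 and P5 all held on Mn4. We also mark the hydrogens that matter: H4 is the hydride on Mn4, and H8 sits on N8, beside the metal. The complex was computed as a singlet at all three points. The two molecules make up one complex at the start.

The drawing leaves us with questions. How far has H4 travelled from Mn4 towards C7 in the transition state? Has O6 already found H8 there, and does H8 leave N8 at any stage? Does H4 lose all contact with Mn4 by the end, and do the ions drift apart? How much energy does all of this take?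

We take the three points in turn. No bond lengths are given for the start and the end, as too few were checked.

Now we look at the middle of the step. C7-H4 is 1.62 Å in the transition state, and at the transition state Mn4-H4 comes to 1.72 Å. O6···H8 is 1.71 Å at the saddle point, and at the transition state N8-H8 comes to 1.03 Å. O6-C7 stands at 1.25 Å at the transition state. We check the pincer as well. Mn4-N8 is 2.13 Å at the saddle, and Mn4-P5 is 2.24 Å at the transition state. At the transition state Mn4-P1 is 2.28 Å.

We move on to the drawn product. O6 carries the negative charge, Mn4 carries the positive charge, and C7 bears four different groups, with one configuration drawn. At the end H8 is still on N8 and holds O6, and the two ions lie together as a pair. At the end H4 still bridges to Mn4, although the drawing gives no bond.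

Last, we write the energies on the board. OrbMol v2 aims to copy ωB97M-V/def2-TZVPD; a small network trained at this level on like steps corrected its electronic energies. The electronic energies include no zero-point energy, while a hydrogen moves in this step. Barriers are counted from the first minimum, in gas-phase electronic energy. Our profile passes through a saddle point 9.6 kcal/mol above the start. The start is one located arrangement of the partners, in one conformer, which need not be the lowest. The step ends 5.7 kcal/mol above its start. From the ion pair, the saddle point lies at 3.9 kcal/mol for the reverse step. The remaining steps of the cycle were not calculated.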